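`[F:7][C:5][F:1].O=[N+]([O-])c1cccc([C:9]#[C:4]c2ccccc2)c1`

Look at what sits on the reacting atoms. The carbene carbon C5 carries two fluorines, F7 and F1, and nothing else. The alkyne carbons C9 and C4 each carry one aromatic ring. C9 holds a benzene ring with a nitro group at the meta position, and C4 holds a plain phenyl ring. The ring carbon that bears the nitro group and the ring carbon joined to C9 have one ring carbon between them. The two ends of the triple bond therefore carry different groups. The nitro group is drawn with a plus charge on nitrogen and a minus charge on one oxygen. No hydrogen sits on C5, C9 or C4.

Here are the two partners and the result as drawn: `[F:7][C:5][F:1].O=[N+]([O-])c1cccc([C:9]#[C:4]c2ccccc2)c1>>O=[N+]([O-])c1cccc([C:9]2=[C:4](c3ccccc3)[C@:5]2([F:7])[F:1])c1`.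

The step drawn here, read from left to right, is an addition of a singlet carbene to an alkyne (a cyclopropene forms).

On the right side of the drawing, C5 is joined to C9 and to C4. Two bonds form, C5-C9 and C5-C4. The product as drawn holds a three-membered ring with one double bond in it, and the two fluorines stay together on one ring carbon. C9-C4 is drawn as a triple bond on the left and as a double bond on the right. Each aromatic ring stays on its carbon, and the nitro group is drawn alike on both sides.

Three things are left open by the drawing: the height of the climb, the place of its top along the path, and the order in which the two new bonds form. Two notes on the numbers come here. Energies are given in electronic energy at B3LYP-D3(BJ)/def2-SVP in the gas phase, unless something else is named, and a barrier is counted from the complex of the two partners. Bond orders are Wiberg bond orders in the IAO basis and charges are IAO charges.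

Take C5 and look at its distance to C9 and to C4. 2% into the stretch of the path in which the bonds change, the electronic energy at B3LYP-D3(BJ)/def2-SVP in the gas phase stands at 2.8 kcal/mol above the complex of the two partners; C5-C9 is 2.61 Å long (bond order 0.08), C5-C4 is 2.81 Å long (0.06).

Where does the top of the climb lie? The transition state comes at 35% of the stretch of the path in which the bonds change.

How high is that top? The calculation gives a 5.5 kcal/mol barrier in electronic energy above the complex of the two partners at B3LYP-D3(BJ)/def2-SVP in the gas phase. A second calculation on the same geometries puts it at a 9.6 kcal/mol barrier in electronic energy above the complex of the two partners at ωB97M-V/def2-TZVP//B3LYP-D3(BJ)/def2-SVP in the gas phase.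

How far have the bonds come at that top? Judged by how far the bond changes have come at the transition state, 25% on average (under 40% early, over 60% late), the transition state is early; the per cent of the stretch says where it lies on the way, which is another measure.

Do C5-C9 and C5-C4 change together, or one after the other? Along the path C5-C9 changes before C5-C4. In numbers, C5-C9 is half changed at 45% of the stretch of the path in which the bonds change, and C5-C4 is half changed at 64% of that stretch. The path runs in one stage.

Now return to C5 and the same two distances. 98% into the stretch of the path in which the bonds change, the electronic energy at B3LYP-D3(BJ)/def2-SVP in the gas phase stands at 30.0 kcal/mol below the complex of the two partners; C5-C9 is 1.42 Å long (bond order 1.03), C5-C4 is 1.58 Å long (0.86). At 98% of that stretch the path is not yet at its end: the energy there lies 22.5 kcal/mol above the minimum at the product end of the path. For the whole step the computed result is a reaction energy of -52.5 kcal/mol in electronic energy between the minima at the two ends of the path at B3LYP-D3(BJ)/def2-SVP in the gas phase.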